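`CC[C:3]#[N+:7][O-:5].C[C:4]#[CH:1]>>CC[c:3]1[n:7][o:5][c:4](C)[cH:1]1`

`CC[C:3]#[N+:7][O-:5].FC(F)(F)[C:4]#[CH:1]>>CC[c:3]1[n:7][o:5][c:4](C(F)(F)F)[cH:1]1`

One class holds both reactions shown: taken from left to right as drawn, either one is a 1,3-dipolar cycloaddition of a nitrile oxide to an alkyne.

One group separates the two reactions: the methyl group on C4 in the methyl member is a trifluoromethyl group on C4 in the trifluoromethyl member. In each member the left-hand side consists of two separate molecules. One is the same nitrile oxide in both members, with an ethyl group on C3, a positive charge drawn on N7 and a negative charge drawn on O5. The other is a terminal alkyne with its triple bond between C1 and C4, hydrogen on C1 and the varied group on C4. The right-hand side is one molecule, with a ring of five atoms running C3, N7, O5, C4, C1. Two bonds form, C3-C1 and O5-C4, and the ring closes through them. None breaks as drawn. C3-N7 and C1-C4 are triple on the left-hand side; on the right-hand side neither is triple, and each is a bond of the ring. The charges drawn on N7 and O5 are absent from the right-hand side. On the left-hand side the varied group stands at one end of the triple bond C1-C4. On the right-hand side it stands on the ring carbon C4, bonded to O5. In both cases it sits directly on an atom whose bonds change.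

Neither kind of energy has structures of its own: structures and harmonic frequencies are those of B3LYP-D3(BJ)/def2-SVP; either member's reaction energy is a difference between the separate, relaxed molecules of the two sides: right-hand side less left-hand side; the reaction energies compared come from the single level B3LYP-D3(BJ)/def2-SVP, for the gas phase; which member has the lower, that is the more negative, reaction energy is said only for differences above 1.0 kcal/mol; a molecule's zero-point-corrected energy takes in, beside the electronic energy, the energy that its harmonic vibrations keep at absolute zero.

In electronic energy the reaction energy of the methyl member is -81.6 kcal/mol and that of the trifluoromethyl member -83.6 kcal/mol, so that the trifluoromethyl member lies 2.0 kcal/mol lower.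

In the zero-point-corrected energy the methyl member shows a reaction energy of -76.7 kcal/mol, the trifluoromethyl member one of -79.1 kcal/mol, so that the trifluoromethyl member lies 2.4 kcal/mol lower.

On paper, the trifluoromethyl member's reaction forwards and the methyl member's backwards add up to an exchange, whose energy is the trifluoromethyl member's reaction energy less the methyl member's.

The step from electronic energy to the zero-point-corrected energy changes the reaction energy of the methyl member by +4.9 kcal/mol and that of the trifluoromethyl member by +4.5 kcal/mol; with its sign, the difference is -2.0 kcal/mol before and -2.4 kcal/mol after the change, 0.4 kcal/mol apart.

The count for this class covers 245 pairs built from 172 reactions: by size, reaction energies shift by 4.8 kcal/mol in the median and differences change by 0.2 kcal/mol; eight in ten differences change by no more than 0.4 kcal/mol; ranking is possible in electronic energy for 156 pairs: in the zero-point-corrected energy the ranking comes out the same in 152, opposite in none, too close to call in 4; this pair is one of the pairs counted for the class.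

On a further pair from this class, the difference in electronic energy is kept as the estimate in the zero-point-corrected energy, with 0.4 kcal/mol either way covering eight cases out of ten; of the 156 ranked pairs the ranking survives in 152; single reaction energies are shifted at least twice as much, 4.8 kcal/mol against 0.2 kcal/mol in the median; whether the harmonic treatment is right in itself, these counts do not say.

The rule, applied to this pair, misses by 0.4 kcal/mol, within the 0.4 kcal/mol allowed; the ranking is the same both times: the trifluoromethyl member lies lower in electronic energy and in the zero-point-corrected energy.

How often such an estimate holds was counted on some computed cases of the class; for further cases it may hold less often.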